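`C/[C:6](=[CH:5]/[C:9](C(F)(F)F)=[O:1])[O:3][C:2](=O)c1cccc([N+](=O)[O-])c1`

Keep your eye on two bonds, O1-C2 and O3-C2, in the reaction as drawn: `C/[C:6](=[CH:5]/[C:9](C(F)(F)F)=[O:1])[O:3][C:2](=O)c1cccc([N+](=O)[O-])c1>>C[C:6](/[CH:5]=[C:9](/C(F)(F)F)[O:1][C:2](=O)c1cccc([N+](=O)[O-])c1)=[O:3]`.

As drawn, from left to right, this step is a 1,5-shift of an acyl group between the two oxygens of an enol ester of a 1,3-dicarbonyl compound.

Let's read the drawing together, atom by atom. What is C2? It is the carbonyl carbon of the acyl group, the one that carries the aromatic ring with the nitro group, and it keeps its own carbonyl oxygen throughout. Where does it sit on the left? On O3, and O3 is bonded to C6, the carbon that bears the methyl group. Follow the chain from there: C6 is joined to C5, C5 to C9, and C9 bears the trifluoromethyl group and the carbonyl oxygen O1. So O1-C2 has to form and O3-C2 has to break: one bond made, one bond lost.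

What else must change in the drawing? C6-O3 rises to a double bond and O1-C9 drops to a single bond. C9-C5 rises to a double bond and C5-C6 drops to a single bond. On the right, then, you see the acyl group on O1, next to the trifluoromethyl group, and a ketone carbonyl at C6, next to the methyl group. The aromatic ring, the nitro group and both of those end groups stand on both sides unchanged.

Now for the calculation, and for the conventions that go with it. Unless something else is named, an energy here is an electronic energy at B3LYP-D3(BJ)/def2-SVP in the gas phase, and a barrier is counted from the minimum at the reactant end of the path. Likewise, the bond orders are of Wiberg's kind, in the IAO basis. The path runs in one stage.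

Take C2: how far does it stand from O1 and from O3 on the climb? 1% into the stretch of the path in which the bonds change, the electronic energy at B3LYP-D3(BJ)/def2-SVP in the gas phase stands at 3.6 kcal/mol above the minimum at the reactant end of the path; O1-C2 is 2.36 Å long (bond order 0.05), O3-C2 is 1.41 Å long (0.91).

Where does the transition state lie? The transition state lies at 52% of the stretch of the path in which the bonds change, and judged by how far the bond changes have come, the transition state is central.

How high does the path go there? The climb comes out as a 15.7 kcal/mol barrier in electronic energy above the minimum at the reactant end of the path at B3LYP-D3(BJ)/def2-SVP in the gas phase. Beside it stands a 17.5 kcal/mol barrier in electronic energy above the minimum at the reactant end of the path at ωB97M-V/def2-TZVP//B3LYP-D3(BJ)/def2-SVP in the gas phase.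

Now cross to the other side of the saddle point and take O1-C2 and O3-C2 again. 97% into the stretch of the path in which the bonds change, the electronic energy at B3LYP-D3(BJ)/def2-SVP in the gas phase stands at 4.5 kcal/mol above the minimum at the reactant end of the path; O1-C2 is 1.42 Å long (bond order 0.89), O3-C2 is 2.35 Å long (0.06).

The point at 97% of that stretch is not the path's end: its energy stands 4.1 kcal/mol above the minimum at the product end of the path. The calculation gives a reaction energy of 0.4 kcal/mol in electronic energy between the minima at the two ends of the path at B3LYP-D3(BJ)/def2-SVP in the gas phase.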